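The heavy atoms of the bonds to be made and broken carry their labels in the reaction as drawn, `[CH3:8][OH:9].C/[N:7]=[CH:1]/c1ccc(Cl)cc1>>[CH2:8]=[O:9].C[NH:7][CH2:1]c1ccc(Cl)cc1`.

As drawn, from left to right, this step is an uncatalysed transfer of two hydrogens from an alcohol to an imine.

Which bonds are these? The bonds to be made are H8-C1 and H9-N7. The bonds to be broken are H8-C8 and O9-H9. Two further bonds stay in place and change their order: C8-O9 and C1-N7.

What are the two molecules on the left? The alcohol is methanol, `[CH3:8][OH:9]`. Its C8 bears three hydrogens, one of them H8, and its O9 bears H9. The imine is `C/[N:7]=[CH:1]/c1ccc(Cl)cc1`. Its C1 bears one hydrogen and a para-chlorophenyl ring, and its N7 bears a methyl group. The methyl group and the ring are drawn on opposite sides of the double bond between C1 and N7. No structure on either side of the reaction carries a formal charge.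

Where does each hydrogen end up? H8 starts on the carbon of the alcohol and ends on the carbon of the imine. H9 starts on the oxygen and ends on the nitrogen.

What stays untouched? The aryl ring with its chlorine, the methyl group on N7 and the two remaining hydrogens on C8 carry no labels of change.

What is new on the right? C8-O9 rises to a double bond, which gives formaldehyde, `C=O`. C1-N7 drops to a single bond, which gives the secondary amine `C[NH:7][CH2:1]c1ccc(Cl)cc1`, with C1 now a methylene carbon and N7 now bearing a hydrogen.

Barriers from the separated molecules, in electronic energy, in the gas phase, on geometries optimised at B3LYP-D3(BJ)/def2-SVP.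

From B3LYP-D3(BJ)/def2-SVP to B3LYP-D3(BJ)/def2-TZVP this step's barrier goes from 21.3 kcal/mol to 26.4 kcal/mol: by +5.1 kcal/mol.

Its class, 62 steps computed alike, has a median of +5.8 kcal/mol for that change, with eight of ten from +5.1 kcal/mol to +6.8 kcal/mol: this step lies at the lower edge of that span.

For a next step of this class computed alike: add the class's median to the barrier at B3LYP-D3(BJ)/def2-SVP and allow for 1.0 kcal/mol: in eight of ten or more of these steps the sum lay that near the barrier at B3LYP-D3(BJ)/def2-TZVP.

On this step itself 21.3 kcal/mol with the median added gives 27.1 kcal/mol, 0.7 kcal/mol from the 26.4 kcal/mol at B3LYP-D3(BJ)/def2-TZVP: within that allowance; taken as it is, the barrier at B3LYP-D3(BJ)/def2-SVP misses that at B3LYP-D3(BJ)/def2-TZVP by 5.1 kcal/mol; this step is one of the 62 steps counted.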